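`C[Si](C)(C)O[C:1]1=[CH:5][C:4](=O)[C@H:7]1C>>C[Si](C)(C)O/[C:1](=[CH:7]\C)[CH:5]=[C:4]=O`

`C[C@@H:7]1[C:4](=O)[CH:5]=[C:1]1c1cccnc1>>C/[CH:7]=[C:1](\c1cccnc1)[CH:5]=[C:4]=O`

The two reactions shown share their class: either one, taken from left to right as drawn, is an electrocyclic ring opening of a cyclobutenone to a vinylketene.

The single change between the two structures lies in the group on C1: the trimethylsiloxy member has a trimethylsiloxy group there, bound through its oxygen, and the 3-pyridyl member has a 3-pyridyl ring, bound through a ring carbon. On the left-hand side of each reaction stands a cyclobutenone, a ring of four carbon atoms that carries a carbonyl group and a methyl group. The ring runs from C1 through C5, C4 and C7 back to C1, with the carbonyl on C4, the methyl on C7 and a double bond between C1 and C5. On the right-hand side stands a vinylketene, an open chain that runs from the methyl group on C7 through C1 and C5 to C4 and its oxygen. The bond C4-C7 is gone, and the ring with it. C1-C5 drops to a single bond. C1-C7 rises to a double bond, and C4-C5 rises to a double bond, so C4 carries double bonds to C5 and to its oxygen. On both sides the changed group stands directly on C1, an atom whose bonds change.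

Only the level changes; the reaction energies stay electronic and in the gas phase; lower means further towards the negative; at 1.0 kcal/mol or less apart, two reaction energies are too close to call; the structures of reactants and products were optimised once, at B3LYP-D3(BJ)/def2-SVP, and both levels use them; both reaction energies are defined alike: the difference between the reactant and the product, each at its lowest located minimum, with the left-hand side subtracted.

At B3LYP-D3(BJ)/def2-SVP the reaction energy of the trimethylsiloxy member is 1.3 kcal/mol and that of the 3-pyridyl member 0.2 kcal/mol; the difference comes to 1.1 kcal/mol, and the lower value belongs to the 3-pyridyl member.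

At ωB97M-V/def2-TZVP, 3.7 kcal/mol is computed as the reaction energy of the trimethylsiloxy member, 1.5 kcal/mol as that of the 3-pyridyl member: the 3-pyridyl member is lower in reaction energy by 2.2 kcal/mol.

On paper, the 3-pyridyl member's reaction forwards and the trimethylsiloxy member's backwards add up to an exchange, whose energy is the 3-pyridyl member's reaction energy less the trimethylsiloxy member's.

As the level changes, the trimethylsiloxy member's reaction energy shifts by +2.4 kcal/mol, the 3-pyridyl member's by +1.3 kcal/mol; the difference reads -1.1 kcal/mol at B3LYP-D3(BJ)/def2-SVP and -2.2 kcal/mol at ωB97M-V/def2-TZVP and so changes by 1.1 kcal/mol.

From 307 reactions of this class 350 pairs were formed and counted: by size, reaction energies shift by 2.2 kcal/mol in the median and differences change by 0.8 kcal/mol; eight in ten differences change by no more than 1.4 kcal/mol; ranking is possible at B3LYP-D3(BJ)/def2-SVP for 259 pairs: at ωB97M-V/def2-TZVP the ranking comes out the same in 214, opposite in none, too close to call in 45; this pair was itself counted.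

Given a further pair from this class, take the difference as it stands at B3LYP-D3(BJ)/def2-SVP and use that value at ωB97M-V/def2-TZVP: eight pairs out of ten stay within 1.4 kcal/mol; of the 259 ranked pairs the ranking survives in 214; single reaction energies are shifted at least twice as much, 2.2 kcal/mol against 0.8 kcal/mol in the median; the 1.4 kcal/mol reflects how the differences scatter, not how accurate either level is.

This pair's own difference changes by 1.1 kcal/mol between the two settings, within the rule's 1.4 kcal/mol; the 3-pyridyl member stays the lower member, at B3LYP-D3(BJ)/def2-SVP and at ωB97M-V/def2-TZVP.

How often such an estimate holds was counted on some computed cases of the class; for further cases it may hold less often.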